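A: The step is `CC(C)[C@@:3]1(F)[CH:5]=[CH:8][C:7]1=O>>CC(C)/[C:3](F)=[CH:5]/[CH:8]=[C:7]=O`. C7-C3 breaks, and nothing new is joined. C5-C3 rises to a double bond, C8-C5 drops to a single bond and C7-C8 rises to a double bond.

B: So a four-membered ring on the left and an open chain on the right?

A: Yes. The ring as drawn holds C3, C5, C8 and C7. C3 carries the fluorine and the isopropyl group, C7 carries the carbonyl oxygen, and C7-C3 is the only ring bond that goes. As drawn, from left to right, this step is an electrocyclic ring opening of a cyclobutenone to a vinylketene.

B: Where was the saddle point located, and what was done with it then?

A: The saddle point and the minima on both sides were optimised at B3LYP-D3(BJ)/def2-SVP. Every other level here is a single point on those geometries. The level is B3LYP-D3(BJ)/def2-SVP in the gas phase and the energies are given in electronic energy, unless something else is named; a barrier is counted from the reactant at its lowest located minimum.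

B: Then there are questions to put. Which way does each of the other levels shift the barrier, and by how much? What barrier stands at each level? And what reaction energy?

A: Take the shifts one at a time. Going from B3LYP-D3(BJ)/def2-SVP to M06-2X/6-311+G(d,p)//B3LYP-D3(BJ)/def2-SVP, in electronic energy in the gas phase, raises the barrier, counted from the reactant at its lowest located minimum, by 3.0 kcal/mol.

B: Now a different name?

A: Going from B3LYP-D3(BJ)/def2-SVP to ωB97X-D/def2-SVP//B3LYP-D3(BJ)/def2-SVP, in electronic energy in the gas phase, raises the barrier, counted from the reactant at its lowest located minimum, by 5.1 kcal/mol.

B: And the same name with the other basis set?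

A: Going from B3LYP-D3(BJ)/def2-SVP to ωB97X-D/def2-TZVP//B3LYP-D3(BJ)/def2-SVP, in electronic energy in the gas phase, raises the barrier, counted from the reactant at its lowest located minimum, by 3.7 kcal/mol.

B: Those are differences. What are the barriers themselves, in that order?

A: Begin at the geometry's own level, where the calculation has a barrier of 33.9 kcal/mol in electronic energy above the reactant at its lowest located minimum at B3LYP-D3(BJ)/def2-SVP in the gas phase. Next stands a barrier of 36.9 kcal/mol in electronic energy above the reactant at its lowest located minimum at M06-2X/6-311+G(d,p)//B3LYP-D3(BJ)/def2-SVP in the gas phase. Then comes a barrier of 39.0 kcal/mol in electronic energy above the reactant at its lowest located minimum at ωB97X-D/def2-SVP//B3LYP-D3(BJ)/def2-SVP in the gas phase. The series closes with a barrier of 37.7 kcal/mol in electronic energy above the reactant at its lowest located minimum at ωB97X-D/def2-TZVP//B3LYP-D3(BJ)/def2-SVP in the gas phase.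

B: That leaves the two ends of the step, the ring against the open chain. What stands there, level by level?

A: The geometry's own level has a reaction energy in electronic energy between the separate, relaxed molecules of the two sides at B3LYP-D3(BJ)/def2-SVP in the gas phase that comes to -8.7 kcal/mol. Next stands a reaction energy in electronic energy between the separate, relaxed molecules of the two sides at M06-2X/6-311+G(d,p)//B3LYP-D3(BJ)/def2-SVP in the gas phase that comes to -6.0 kcal/mol. Then comes a reaction energy in electronic energy between the separate, relaxed molecules of the two sides at ωB97X-D/def2-SVP//B3LYP-D3(BJ)/def2-SVP in the gas phase that comes to -4.2 kcal/mol. The series closes with a reaction energy in electronic energy between the separate, relaxed molecules of the two sides at ωB97X-D/def2-TZVP//B3LYP-D3(BJ)/def2-SVP in the gas phase that comes to -5.3 kcal/mol.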